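`CC(=O)O[C@H]1Cc2c([CH:1]=[O:6])ccc(C=C(C)C)c2[C@]1(C)O.[RuH2:5]<-1<-2(<-[C-]#[O+])<-[P](CC[NH:4]2CC[P]1(C(C)C)C(C)C)(C(C)C)C(C)C`

We begin at the metal and read off what sits around Ru5 in this step: `CC(=O)O[C@H]1Cc2c([CH:1]=[O:6])ccc(C=C(C)C)c2[C@]1(C)O.[RuH2:5]<-1<-2(<-[C-]#[O+])<-[P](CC[NH:4]2CC[P]1(C(C)C)C(C)C)(C(C)C)C(C)C>>CC(=O)O[C@H]1Cc2c([CH2:1][O-:6])ccc(C=C(C)C)c2[C@]1(C)O.[RuH+:5]<-1<-2(<-[C-]#[O+])<-[NH:4](CC[P]2(C(C)C)C(C)C)CC[P]1(C(C)C)C(C)C`. The ligands on Ru5 at the start include carbon monoxide and an amine pincer with two diisopropylphosphino arms. Beside those ligands, Ru5 carries H5 and a further hydrogen without a label, while N4 in the pincer backbone carries H4. The other molecule is an aldehyde, with C1 double-bonded to O6, on a benzene ring fused to a five-membered ring. That five-membered ring holds an acetoxy group and a carbon with a methyl and a hydroxyl group, and the benzene ring also bears an isobutenyl group. All of these stay untouched across the step, and the arms of the pincer stay on Ru5.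

What happens here is a hydride transfer from ruthenium to a carbonyl carbon, which gives an ion pair. As drawn, C1-H5 forms while Ru5-H5 breaks. Both energies and geometries were produced by the neural network potential OrbMol v2. In the end drawing, C1 holds the former H5 and a singly bonded O6, the negative charge sits on O6, and the positive charge sits on Ru5.

The drawing leaves several questions on our board. Do the partners begin apart or together? How far has H5 travelled at the transition state? Does H5 lose all contact with Ru5 by the end? What holds O6 once it carries the charge? What does the whole step cost?

At the start the two molecules make up one complex. We sketch H5 next, on its way from metal to carbon. C1-H5 is 1.60 Å at the saddle, and at the transition state Ru5-H5 is 1.76 Å. Then we turn to H4 and its neighbours. O6···H4 reads 1.80 Å at the transition state, and N4-H4 is 1.03 Å at the saddle. The remaining lengths and angles complete the sketch. At the saddle point O6-C1 stands at 1.25 Å, and Ru5-N4 is 2.18 Å at the saddle. At the saddle point the angle Ru5-H5-C1 comes to 143°, and the angle N4-H4-O6 is 159° in the transition structure. Now we follow H5 and O6 to the end of the step. It is not drawn, but at the end H5 is still held by Ru5 as well. The step ends at an ion pair, in which O6 is held by H4 on N4. No bond lengths are given for the start and the end, as too few were checked.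

We move to the other side of the board and write down the energies. OrbMol v2 imitates ωB97M-V/def2-TZVPD, and a small network taught at this level on like steps corrected its electronic energies. The electronic energies hold no zero-point energy, while a hydrogen moves in this step. Barriers count from the first minimum, as gas-phase electronic energy. The forward direction costs us a climb of 6.1 kcal/mol to the saddle point. The barrier is counted from a single conformer and arrangement of the partners, and a lower one is not ruled out. The second minimum sits 3.3 kcal/mol above the first, and the ledger closes with 2.8 kcal/mol for the reverse step. One barrier of the step, forward or back, is near the method's error.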